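The ring in which the bonds change stands on the right of this scheme: `COC(=O)[C:5](C#N)=[N+:4]=[N-:1].N#C[C:3]#[C:7]C#N>>COC(=O)[C@:5]1(C#N)[N:4]=[N:1][C:7](C#N)=[C:3]1C#N`. The step drawn here, read from left to right, is a 1,3-dipolar cycloaddition of a diazo compound to an alkyne.

On the left are two separate molecules. The diazo compound is built on C5, which bears a methyl ester group and a cyano group and is doubly bonded to N4. N4 is in turn doubly bonded to the end nitrogen, N1, and the drawing puts a formal plus charge on N4 and a formal minus charge on N1. The alkyne is dicyanoacetylene, a triple bond C3-C7 with one cyano group on each of its two carbons.

On the right is a single neutral molecule that holds every atom of both partners. Its ring has five atoms, and going round it one meets C5, N4, N1, C7 and C3. Two bonds form, and each joins one partner to the other. C5-C3 is the new bond from the diazo carbon to one alkyne carbon, and N1-C7 is the new bond from the end nitrogen to the other alkyne carbon. C5-N4 drops to a single bond, and C3-C7 drops to a double bond. The formal charges on N4 and N1 are gone. C5 now has four single bonds and is drawn with one definite configuration, as a stereocentre.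

The class is one in which two molecules become one; for both reaction energies the reactant side's energy is taken off the product side's: a difference between the separate, relaxed molecules of the two sides; the level is B3LYP-D3(BJ)/def2-SVP in the gas phase, for geometries and harmonic frequencies too. This step's reaction energy is -29.3 kcal/mol in electronic energy and -26.8 kcal/mol with zero-point energy: a correction of +2.5 kcal/mol. Joining two molecules into one turns part of their free motion into vibrations; each vibration holds zero-point energy even at absolute zero, and the product side carries more of that energy. Class aside, over 22,029 computed steps in which two molecules become one, none larger than 28 non-hydrogen atoms, around a median of +4.5 kcal/mol, four in five of the corrections lie from +3.4 kcal/mol to +5.6 kcal/mol; without a class to go by, the estimate is the electronic reaction energy plus 4.5 kcal/mol, give or take 1.1 kcal/mol. That margin comes from the classes counted, most of them cycloadditions, and holds less often outside them. The 479 steps counted for this class have their median correction at +4.5 kcal/mol, and four in five of the corrections lie between +3.7 kcal/mol and +5.4 kcal/mol; this step lies under that range. The reaction energy with zero-point energy of a further step of this class is estimated by its electronic reaction energy plus 4.5 kcal/mol, the margin being 0.9 kcal/mol, as far as that range reaches from the median; neither margin says how accurate a reaction energy is at this level: each measures the spread of the correction. On this step the coarser rule gives -24.8 kcal/mol against -26.8 kcal/mol computed: 2.0 kcal/mol apart, outside the coarser rule's margin of 1.1 kcal/mol. Worked with the class's median, -29.3 kcal/mol plus 4.5 kcal/mol comes to -24.8 kcal/mol, 2.0 kcal/mol from the computed -26.8 kcal/mol, outside the class's margin of 0.9 kcal/mol; the two estimates are equally close.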